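Picture what the forecaster had in hand: the two drawn structures, the list of bonds that change, the method and the medium. What did it lack? Every number of the calculation. You are in the same position for now, so look at the drawing with me.

The reactant is `C=C(C)[NH:3][C:4]1(C)[N:7]=[CH:1]1` and the product is `C=C(C)[NH:3][CH:1]1[N:7]=[C:4]1C`. Both hold a three-membered ring made of two carbons and one nitrogen. In the reactant, C4 bears the methyl group and the amino nitrogen N3, and C1 bears a hydrogen and is doubly bonded to N7. In the product, N3 stands on C1. What has to happen? C4-N3 breaks. N3-C1 forms. C1-N7 drops to a single bond, and C4-N7 rises to a double bond. The isopropenyl group stays on N3 throughout.

How did the forecaster go on from there? The forecaster reasoned that N3 would have to bridge both ring carbons, reaching for C1 with its lone pair while its old bond loosened. It pictured a second small ring fused onto the existing one, and it expected that arrangement to be costly. The forecaster argued that the isopropenyl group would draw the lone pair of N3 into its own double bond, so that N3 should attack C1 less readily. The methyl group on C4 was thought to give only mild help to a carbon that should become electron-deficient. From all this the forecaster concluded that the climb should be a hard one, and it committed to a figure. On the geometry, the forecaster reasoned that the two ends of the path should be close to mirror images of each other, so that the saddle point should be nearly symmetric and central. It expected both bonds to N3 to be stretched by like amounts, and it thought that the breaking one would be slightly the shorter since N3 should stay better anchored to the carbon with the methyl group.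

Now to the computed structure, geometry ahead of energy. Where does N3 stand at the top of the path? Measured toward its new partner, the optimised saddle point has an N3-C1 distance of 2.02 Å at the transition state. The forecast of 1.98 Å for N3-C1 was 0.04 Å too short, which counts as a hit. On the side of the old partner it has a C4-N3 distance of 2.03 Å. For this bond, the forecast of 1.92 Å for C4-N3 was 0.11 Å too short, which counts as a hit.

Lengths are one measure; how far have the bonds themselves changed? A word on terms: by bond order is meant the Wiberg bond order in the IAO basis, by charge the IAO charge, at B3LYP-D3(BJ)/def2-SVP. Counted that way, N3-C1 stands at 34% of its change in bond order at the transition state, and C4-N3 stands at 62% of its change in bond order. Averaged over the pair, the two forming and breaking bonds have made 48% of their change in bond order on average. What does that say about the place of the saddle point on the path? The blind forecast that the transition state would be central holds: the saddle point is central.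

That leaves the height. You need the convention for it: barriers are counted from the minimum at the reactant end of the path; unless something else is named they are given in electronic energy, in the gas phase, at ωB97M-V/def2-TZVP//B3LYP-D3(BJ)/def2-SVP. The calculation arrives at a barrier in electronic energy above the minimum at the reactant end of the path at ωB97M-V/def2-TZVP//B3LYP-D3(BJ)/def2-SVP in the gas phase that comes to 64.9 kcal/mol. As to the height, the blind forecast of 38.0 kcal/mol for the barrier in electronic energy above the minimum at the reactant end of the path at ωB97M-V/def2-TZVP//B3LYP-D3(BJ)/def2-SVP in the gas phase was 26.9 kcal/mol too low.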